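Look at the groups on the reacting atoms of `C/[N:6]=[C:3](\C)[C:9](C)=[C:1](N)N>>C[N:6]1[C:1](N)(N)[C:9](C)=[C:3]1C`: N6 carries a methyl group, C3 carries a methyl group, C9 carries a methyl group and C1 carries two amino groups, with no hydrogen on any of the four. By its class are meant the steps of two public data sets, computed anew, that share its pattern of bonds formed, broken and changed in order between the same elements.

What is the reactant, then? It is an open chain of four reacting atoms in the order N6, C3, C9, C1, with a double bond between N6 and C3, a single bond between C3 and C9, and a double bond between C9 and C1. No atom in it carries a formal charge, and none does in the product. The two ends of that chain are N6 and C1, and those are the atoms that meet.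

Which bonds change? C1-N6 forms: this is the one new bond, and no bond breaks. C1-C9 drops to a single bond. C3-N6 drops to a single bond. C3-C9 rises to a double bond. Which atoms stay out of the change? The methyl carbons and the amino nitrogens take part in no bond change, and no hydrogen moves, which makes the product an isomer of the reactant. At the saddle point the reacting atoms form a ring of four atoms.

What is new in the product? It holds a four-membered ring of N6, C1, C9 and C3. C1 now bears both amino groups beside its two ring bonds, and N6 bears its methyl group beside two ring bonds.

The geometries come from B3LYP-D3(BJ)/def2-SVP; the barriers, electronic energies in the gas phase, count from the minimum at the reactant end of the path. 0.0 kcal/mol: by so much this step's barrier moves from B3LYP/def2-SVP, 37.4 kcal/mol, to B3LYP-D3(BJ)/def2-SVP, 37.4 kcal/mol. Among the 261 steps of its class computed alike the median move is -0.1 kcal/mol; between -0.7 kcal/mol and +0.4 kcal/mol lie eight of ten: this step lies inside that span. The class's median move, -0.1 kcal/mol, is small: what counts on a next step of this class computed alike is the allowance: the barrier at B3LYP/def2-SVP with the median added came within 0.6 kcal/mol of the barrier at B3LYP-D3(BJ)/def2-SVP in eight of ten or more of these steps. This step's own sum, 37.3 kcal/mol, misses its barrier at B3LYP-D3(BJ)/def2-SVP by 0.1 kcal/mol: within the allowance; with nothing added the two barriers lie 0.0 kcal/mol apart; this step is itself among the 261 steps counted.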